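Student: When a paper quotes one barrier for this step, how high is it at each level that was tried?

Tutor: Start with the structures. The whole step is `C[C:5]#[N:6].O=[CH:4][NH:2]O>>C/[C:5](=[N:6]/[CH:4]=O)[NH:2]O`. In `C[C:5]#[N:6]` the reacting atoms are C5 and N6, joined by a triple bond, and C5 carries a methyl group. In `O=[CH:4][NH:2]O` the reacting atoms are N2 and C4, bonded to each other; N2 bears a hydroxyl group and a hydrogen, and C4 is the carbon of a formyl group, with its oxygen and a hydrogen. In the product `C/[C:5](=[N:6]/[CH:4]=O)[NH:2]O` the formyl carbon is attached to N6, and N2, still holding its hydroxyl group, is attached to C5. Reading the two sides against each other, C5-N2 forms, N6-C4 forms and N2-C4 breaks, while the triple bond C5-N6 is drawn as a double bond in the product. At the saddle point the reacting atoms C5, N6, C4 and N2 form a ring of four atoms.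

The saddle point and the minima on both sides of it were optimised at B3LYP-D3(BJ)/def2-SVP in the gas phase; every other level is a single point on those geometries. What does each level give for the barrier, and by how much does each differ from the geometry's own level?

A convention comes before any energy: unless something else is named, an energy here is an electronic energy at B3LYP-D3(BJ)/def2-SVP in the gas phase, and a barrier is counted from the separated molecules. For the barriers, with the saddle point and the minima on both sides kept as optimised at B3LYP-D3(BJ)/def2-SVP, the barrier in electronic energy above the separated molecules in the gas phase comes to 44.0 kcal/mol at B3LYP-D3(BJ)/def2-SVP, 48.5 kcal/mol at B3LYP/def2-SVP and 48.7 kcal/mol at M06-2X/def2-TZVP.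

Now the shifts, in the same order of levels. For the level that keeps the basis set of the geometry, set against B3LYP-D3(BJ)/def2-SVP, B3LYP/def2-SVP//B3LYP-D3(BJ)/def2-SVP raises the barrier, counted from the separated molecules, by 4.5 kcal/mol, both in electronic energy in the gas phase. For the remaining level, set against B3LYP-D3(BJ)/def2-SVP, M06-2X/def2-TZVP//B3LYP-D3(BJ)/def2-SVP raises the barrier, counted from the separated molecules, by 4.7 kcal/mol, both in electronic energy in the gas phase.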